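The bonds to make and break lie between the named atoms of `OC[C@@H]1[NH:3][CH2:1]1>>OC[C@@H]1[NH2+:3][CH-:1]1`. The class of this step gathers steps that start from one molecule, drawn from two public data sets and recomputed alike, in each of which, as here, a hydrogen-nitrogen bond forms and a carbon-hydrogen bond breaks. In the steps of one class the same bonds change and the same ones share an atom; the members have at most 9 non-hydrogen atoms.

N3-H1 is the bond to make and C1-H1 the bond to break, and both involve the same hydrogen, H1. The starting molecule is an aziridine, a three-membered ring of N3, C1 and one unlabelled carbon. That unlabelled carbon is a stereocentre and carries a hydroxymethyl side chain, a methylene group ending in a hydroxyl group. C1 is the ring's methylene carbon: it is bonded to N3 and to the unlabelled carbon, and it bears two hydrogens, one of them H1. N3 is a secondary amine nitrogen, bonded to C1 and to the unlabelled carbon, with one hydrogen of its own and no formal charge. C1 and N3 are direct neighbours in the ring, and H1 passes from one to the other within the one molecule, with no second molecule taking part. The new N3-H1 bond gives N3 two hydrogens and a formal positive charge, and C1 now bears one hydrogen and a formal negative charge.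

Barriers from the minimum at the reactant end of the path, in electronic energy, in the gas phase, on geometries optimised at B3LYP-D3(BJ)/def2-SVP. At B3LYP-D3(BJ)/def2-SVP this step's barrier is 71.9 kcal/mol, at ωB97M-V/def2-TZVP 70.0 kcal/mol: a move by -1.9 kcal/mol. That move has a median of -0.8 kcal/mol in its class (223 steps computed alike) and runs from -2.2 kcal/mol to +1.9 kcal/mol in eight of ten: this step lies inside that span. The class's median move, -0.8 kcal/mol, is smaller than the allowance, so it is the allowance that counts; for a next step computed alike expect the barrier at ωB97M-V/def2-TZVP within 2.7 kcal/mol of its barrier at B3LYP-D3(BJ)/def2-SVP plus the class's median: it held in eight of ten or more of these steps. For this step the sum of 71.9 kcal/mol and the median is 71.1 kcal/mol; the barrier at ωB97M-V/def2-TZVP is 70.0 kcal/mol, 1.1 kcal/mol away, within the allowance; without the median the distance is 1.9 kcal/mol. This step is one of the 223 steps counted.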